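`Cl[C:2]#[N+:7][O-:6].Fc1ccc([C:3](c2ccccc2)=[S:5])cc1`

Notes to self on this one. Two new bonds have to be made, C2-S5 and O6-C3, in `Cl[C:2]#[N+:7][O-:6].Fc1ccc([C:3](c2ccccc2)=[S:5])cc1>>Fc1ccc([C@@:3]2(c3ccccc3)[O:6][N:7]=[C:2](Cl)[S:5]2)cc1`. Neither partner is drawn as losing a bond outright; what gives way is multiple bonding. S5-C3 drops to a single bond, and C2-N7 is drawn triple on the left and double on the right. C2 carries the chlorine, and C3 carries the phenyl and fluorophenyl groups. The drawn product has a ring of five atoms, running C3, O6, N7, C2, S5 and back to C3.

As drawn, from left to right, this step is a 1,3-dipolar cycloaddition of a nitrile oxide to a thiocarbonyl group.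

What I want straight for later is what "the barrier" means for this one saddle point. How high is it in bare electronic energy? What happens to that value at each stage on the way to free energy? Where does the treatment of low modes come in, and where the standard state?

The convention comes before any value: unless the sentence names something else, read every energy as electronic energy at ωB97M-V/def2-TZVP on geometries from B3LYP-D3(BJ)/def2-SVP in the gas phase and every barrier as measured from the separated molecules.

Start with the bare electronic energy. The saddle point carries a 2.9 kcal/mol barrier above the separated molecules, in electronic energy at ωB97M-V/def2-TZVP//B3LYP-D3(BJ)/def2-SVP in the gas phase.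

Now the zero-point energy goes in. The same saddle point then has a 3.1 kcal/mol barrier above the separated molecules, in electronic energy with zero-point energy at ωB97M-V/def2-TZVP//B3LYP-D3(BJ)/def2-SVP in the gas phase. Going from electronic energy to electronic energy with zero-point energy at B3LYP-D3(BJ)/def2-SVP in the gas phase moves the barrier, counted from the separated molecules, by 0.2 kcal/mol: the two values count as about the same.

Enthalpy is the next stage. The enthalpy of activation is the enthalpy difference between the saddle point and the separated molecules, with zero-point and thermal terms on top of the electronic energy. For this step the calculation has a 2.6 kcal/mol barrier above the separated molecules, in enthalpy at ωB97M-V/def2-TZVP//B3LYP-D3(BJ)/def2-SVP in the gas phase. Going from electronic energy to enthalpy at B3LYP-D3(BJ)/def2-SVP in the gas phase moves the barrier, counted from the separated molecules, by 0.3 kcal/mol: the two values count as about the same.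

Free energy comes after that, starting with every mode treated as harmonic. This saddle point stands at a 16.3 kcal/mol barrier above the separated molecules, in free energy (harmonic, 1 atm) at ωB97M-V/def2-TZVP//B3LYP-D3(BJ)/def2-SVP in the gas phase. Going from electronic energy to free energy (harmonic, 1 atm) at B3LYP-D3(BJ)/def2-SVP in the gas phase raises the barrier, counted from the separated molecules, by 13.4 kcal/mol.

Then the low modes get their own treatment. The value here is a 16.0 kcal/mol barrier above the separated molecules, in free energy (low modes after Grimme, 1 atm) at ωB97M-V/def2-TZVP//B3LYP-D3(BJ)/def2-SVP in the gas phase. Going from electronic energy to free energy (low modes after Grimme, 1 atm) at B3LYP-D3(BJ)/def2-SVP in the gas phase raises the barrier, counted from the separated molecules, by 13.1 kcal/mol.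

The standard state is the remaining stage, and it applies to both treatments of the modes. The harmonic version gives a 14.4 kcal/mol barrier above the separated molecules, in free energy (harmonic, 1 M) at ωB97M-V/def2-TZVP//B3LYP-D3(BJ)/def2-SVP in the gas phase. Going from electronic energy to free energy (harmonic, 1 M) at B3LYP-D3(BJ)/def2-SVP in the gas phase raises the barrier, counted from the separated molecules, by 11.5 kcal/mol. The Grimme version gives a 14.1 kcal/mol barrier above the separated molecules, in free energy (low modes after Grimme, 1 M) at ωB97M-V/def2-TZVP//B3LYP-D3(BJ)/def2-SVP in the gas phase. Going from electronic energy to free energy (low modes after Grimme, 1 M) at B3LYP-D3(BJ)/def2-SVP in the gas phase raises the barrier, counted from the separated molecules, by 11.2 kcal/mol.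

That covers the saddle point, so on to where the step leads, the closed ring.

The path ends with a -44.6 kcal/mol reaction energy between the minima at the two ends of the path, in electronic energy at ωB97M-V/def2-TZVP//B3LYP-D3(BJ)/def2-SVP in the gas phase.

The same path shows a -32.5 kcal/mol reaction energy between the minima at the two ends of the path, in electronic energy at B3LYP-D3(BJ)/def2-SVP in the gas phase.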